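Let us start with what the forecaster has in front of it, and what it lacks. It has the two drawn structures, `C=C(C)N/C(C)=N/C` going to `[H]/N=C(\C)N(C)C(=C)C`, the bonds that change, the method and the medium. It has no geometry and no energy. We put the labelled version on the board, `C=[C:3](C)[NH:9]/[C:8](C)=[N:2]/C>>[H]/[N:9]=[C:8](\C)[N:2](C)[C:3](=C)C`, and read it ourselves.

C3 is the substituted carbon of the isopropenyl group, and in the reactant it sits on N9, the nitrogen that also carries a hydrogen. N9 is joined to C8, C8 bears a methyl group and is doubly bonded to N2, and N2 carries its own methyl group. In the product C3 sits on N2. N2-C3 forms and C3-N9 breaks. As drawn, C8-N9 rises to a double bond and N2-C8 drops to a single bond. The hydrogen stays on N9 throughout. C3, N9, C8 and N2 are the reacting atoms, and at the transition state they form a ring of four atoms.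

Now the forecast. The forecaster reasoned that one migrating carbon serves both the breaking and the forming bond, so that C3 should bridge the two nitrogens in a tight ring. It argued that a shift across four centres would get no help from orbital symmetry. It thought that a trigonal carbon could bridge only with its single p orbital, and that this should be costly. The forecaster assumed that the amidine unit would carry charge well, and that some ionic character of the bridged arrangement should take something off the cost. Its barrier was expected to be high on those grounds. On geometry, the forecaster reasoned that reactant and product would be close to mirror images of one another, so that the energy change should be small. From a small energy change it inferred that the saddle point should be central. It expected both carbon-nitrogen distances to be stretched beyond a normal single bond yet short of separation, and it guessed N2-C3 to be the slightly longer of the two.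

We turn to the calculation, geometry to begin with. At the start we have C3-N9 measuring 1.40 Å at the reactant end of the path, and when the shift is over we have N2-C3 measuring 1.42 Å at the product end of the path. These are the reference values for the two bonds to C3. The optimised saddle point has N2-C3 measuring 1.73 Å at the transition state. The forecast of 2.02 Å for N2-C3 was 0.29 Å too long. For the other bond to C3 we find C3-N9 measuring 1.73 Å. On that distance, the forecast of 1.95 Å for C3-N9 was 0.22 Å too long.

Next we ask how far each bond has come, and for that we need a convention: by bond order is meant the Wiberg bond order in the IAO basis, by charge the IAO charge, at B3LYP-D3(BJ)/def2-SVP. The saddle point shows a bond order of 0.60 for N2-C3 at the transition state and a bond order of 0.61 for C3-N9. The amidine backbone has a bond order of 1.41 for C8-N9 and a bond order of 1.45 for N2-C8. Put as progress, N2-C3 has made 57% of its change in bond order, and C3-N9 has made 45% of its change in bond order. Over the pair, the two forming and breaking bonds have made 51% of their change in bond order on average. Concerning the place of the saddle point on the path, the blind forecast that the transition state would be central holds: the saddle point is central.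

The charges are worth a line on the board as well. C3 starts as C3 with a charge of 0.14 e at the reactant end of the path and becomes C3 with a charge of 0.21 e at the transition state. For the nitrogen that C3 leaves, the values are N9 with a charge of -0.28 e at the reactant end of the path and N9 with a charge of -0.40 e at the transition state. The nitrogen that receives it goes from N2 with a charge of -0.36 e at the reactant end of the path to N2 with a charge of -0.20 e at the transition state.

What remains is the energy. We write the convention on the board: what follows is electronic energy at ωB97M-V/def2-TZVP on geometries from B3LYP-D3(BJ)/def2-SVP in the gas phase wherever nothing else is named, with each barrier counted from the minimum at the reactant end of the path. Between the two ends we find a reaction energy in electronic energy between the minima at the two ends of the path at ωB97M-V/def2-TZVP//B3LYP-D3(BJ)/def2-SVP in the gas phase that comes to 0.4 kcal/mol. For the climb to the four-membered ring the calculation gives a barrier of 56.1 kcal/mol in electronic energy above the minimum at the reactant end of the path at ωB97M-V/def2-TZVP//B3LYP-D3(BJ)/def2-SVP in the gas phase. The blind forecast of 39.0 kcal/mol for the barrier in electronic energy above the minimum at the reactant end of the path at ωB97M-V/def2-TZVP//B3LYP-D3(BJ)/def2-SVP in the gas phase was 17.1 kcal/mol too low.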